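Question: for the transfer of two hydrogens from `C[CH2:3][OH:1]` to `CC(C)[CH:8]=[O:2]`, how high is the barrier, how long are the two breaking bonds at the saddle point, and where along the path does that saddle point lie?

The forecaster thought at once of a double hydrogen transfer that has neither a metal nor a base to help it. It pictured one hydrogen travelling from carbon to carbon like a hydride and the other travelling from oxygen to oxygen like a proton. The forecaster reasoned that the cyclic arrangement of the reacting atoms would let the two transfers be coupled. One alcohol and one aldehyde are exchanged for another alcohol and another aldehyde, so the forecaster expected the two directions to be about equally difficult. From this it concluded that the transition state should be central, with each hydrogen roughly midway between the atom it leaves and the atom it joins. The forecaster argued that the bond from carbon to hydrogen would be stretched further than the bond from oxygen to hydrogen, since it thought the former the longer and softer kind. For the barrier the forecaster assumed that a forced cyclic geometry and the absence of any stabilisation for the developing hydride should make the climb costly.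

The drawn structures fix the bookkeeping. To name the molecules, partner A is `C[CH2:3][OH:1]`, which bears O1, C3, H3 and H1, and partner B is `CC(C)[CH:8]=[O:2]`, which bears O2 and C8. C3-H3 breaks and O1-H1 breaks, while C8-H3 forms and O2-H1 forms. C3-O1 rises to a double bond, and C8-O2 drops to a single bond. At the transition state the reacting atoms form a ring of six atoms.

The geometry comes next, beginning with the bond from carbon to the migrating hydrogen. The optimised structures show C3-H3 measuring 1.11 Å at the reactant end of the path and C3-H3 measuring 1.34 Å at the transition state. On this length, the forecast of 1.35 Å for C3-H3 is 0.01 Å longer than the calculated value and counts as a hit. The hydroxyl bond of partner A is treated the same way: the calculation has O1-H1 measuring 0.98 Å at the reactant end of the path and O1-H1 measuring 1.19 Å at the transition state. The forecast of 1.18 Å for O1-H1 is 0.01 Å shorter than the calculated value and counts as a hit. The two new bonds appear at the saddle point as C8-H3 measuring 1.34 Å and O2-H1 measuring 1.20 Å.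

How far each bond has come needs a definition: by bond order is meant the Wiberg bond order in the IAO basis, by charge the IAO charge, at B3LYP-D3(BJ)/def2-SVP. For the bonds of partner A, C3-H3 has made 51% of its change in bond order at the transition state, and O1-H1 has made 49% of its change in bond order. For the bonds to partner B, C8-H3 has made 49% of its change in bond order, and O2-H1 has made 49% of its change in bond order. In the calculation, on average the four forming and breaking bonds stand at 50% of their change in bond order. As to the place of the saddle point on the path, the blind forecast that the transition state would be central holds: this is a central transition state.

What remains is the energy, and a convention is needed for it: the level is M06-2X/def2-TZVP//B3LYP-D3(BJ)/def2-SVP in the gas phase and the energies are given in electronic energy, unless something else is named; a barrier is counted from the complex of the two partners. The ends of the path are separated by a -0.9 kcal/mol reaction energy in electronic energy between the minima at the two ends of the path at M06-2X/def2-TZVP//B3LYP-D3(BJ)/def2-SVP in the gas phase. The climb to the ring of six atoms comes out as a 32.5 kcal/mol barrier in electronic energy above the complex of the two partners at M06-2X/def2-TZVP//B3LYP-D3(BJ)/def2-SVP in the gas phase. Set against that number, the blind forecast of 37.0 kcal/mol for the barrier in electronic energy above the complex of the two partners at M06-2X/def2-TZVP//B3LYP-D3(BJ)/def2-SVP in the gas phase lies 4.5 kcal/mol over the calculated value.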